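Reading the drawing for what sits on and next to the reacting atoms, the step is `C[C:2](N)=[C:1](C)C.C[C:3](N)=[O:4]>>C[C:3]1(N)[O:4][C:2](C)(N)[C:1]1(C)C`. The class of this step gathers steps that start from two molecules, drawn from a public data set and recomputed alike, in each of which, as here, a carbon-carbon bond forms, a carbon-oxygen bond forms, a carbon-carbon double bond becomes a single bond and a carbon-oxygen double bond becomes a single bond. For the class it counts which bonds change and which of them share an atom, nothing else in the molecules; no member has more than 10 non-hydrogen atoms.

One molecule, `C[C:1](C)=[C:2](C)N`, is an enamine, with its carbon-carbon double bond between C1 and C2. C2 carries an amino group and a methyl group, and C1 carries two methyl groups. The other molecule, `C[C:3](N)=[O:4]`, is acetamide: C3 carries a methyl group and an amino group and is double-bonded to O4. C2 and C3 thus carry the same pair of groups, one methyl and one amino. C1 is the one reacting carbon with neither nitrogen nor oxygen on it. The amino nitrogen of the enamine sits on C2, next to C1, and the amino nitrogen of the amide sits on C3, next to O4.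

Two new bonds form between the molecules. C3-C1 joins the amide carbon to the end of the double bond that bears the two methyl groups, and O4-C2 joins the amide oxygen to the end that bears the amino group. Within the molecules, C2-C1 drops to a single bond and C3-O4 drops to a single bond. At the saddle point the reacting atoms form a ring of four atoms.

The product is an oxetane, new in it a four-membered ring of three carbons and one oxygen. C2 and C3 now each bear an oxygen and an amino group on one carbon, and C1 now has four carbon neighbours.

Electronic energies in the gas phase, barriers from the separated molecules; both levels on geometries from B3LYP-D3(BJ)/def2-SVP. Between M06-2X/def2-TZVP and ωB97M-V/def2-TZVP this step's barrier moves by -1.7 kcal/mol: from 38.9 kcal/mol to 37.2 kcal/mol. The 193 steps of its class computed alike show -1.5 kcal/mol in the median for that change, eight of ten between -2.3 kcal/mol and -0.9 kcal/mol: this step lies inside that span. The barrier at ωB97M-V/def2-TZVP of a next step computed alike is estimated by its barrier at M06-2X/def2-TZVP with the class's median added, give or take 0.8 kcal/mol: eight of ten or more of the counted steps lay inside. Two distances for this step: 1.7 kcal/mol between its barriers at M06-2X/def2-TZVP and at ωB97M-V/def2-TZVP as they stand, 0.2 kcal/mol once the median is added (37.4 kcal/mol): the latter is within the allowance. This step is itself among the 193 steps counted.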